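Start with what sits on the reacting atoms. The step as drawn is `O=C1CC[N+:9](=[CH2:8])[N-:3]1.C/[N:1]=[CH:7]/CCC#N>>C[N:1]1[CH2:8][N:9]2CCC(=O)[N:3]2[C@H:7]1CCC#N`. The step drawn here, read from left to right, is a 1,3-dipolar cycloaddition of an azomethine imine to an imine.

One partner, `[CH2:8]=[N+:9]1CCC(=O)[N-:3]1`, is a five-membered ring with a carbonyl group and two nitrogens bonded to each other. N3 carries the formal negative charge and is bonded directly to the carbonyl carbon. N9 carries the formal positive charge, is bonded to a ring methylene group, and holds a double bond out to C8. C8 bears two hydrogens and nothing else. The other partner, `C/[N:1]=[CH:7]/CCC#N`, is an open-chain imine. N1 carries a methyl group. C7, double-bonded to N1, carries one hydrogen and a chain of two methylene groups that ends in a cyano group.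

Two bonds form. C8-N1 forms, joining the methylene end of the ring partner to the imine nitrogen, and N3-C7 forms, joining the negatively charged ring nitrogen to the imine carbon. C8-N9 drops to a single bond, and N1-C7 drops to a single bond. The drawn product has two five-membered rings sharing a nitrogen-nitrogen bond, with the methyl group, the carbonyl group and the chain with its cyano group all still in place.

Following these atoms along the path takes two conventions. What follows is electronic energy at B3LYP-D3(BJ)/def2-SVP in the gas phase, with each barrier counted from the complex of the two partners, wherever nothing else is named. By bond order is meant the Wiberg bond order in the IAO basis, by charge the IAO charge.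

Take the pair C8-N1 and N3-C7 on the climb. 25% into the stretch of the path in which the bonds change, the electronic energy at B3LYP-D3(BJ)/def2-SVP in the gas phase stands at 9.7 kcal/mol above the complex of the two partners; C8-N1 is 2.16 Å long (bond order 0.24), N3-C7 is 2.45 Å long (0.13).

Where does the transition state lie? 38% of the stretch of the path in which the bonds change lies before the transition state. How high is it? The calculation gives an 11.8 kcal/mol barrier above the complex of the two partners, in electronic energy at B3LYP-D3(BJ)/def2-SVP in the gas phase. Beside it stands a 13.6 kcal/mol barrier above the complex of the two partners, in electronic energy at ωB97M-V/def2-TZVP//B3LYP-D3(BJ)/def2-SVP in the gas phase.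

Which of the two new bonds has come further at that saddle point? C8-N1 is further along than N3-C7 at the transition state. And how far have the two come on average? The two forming bonds have made 34% of their change in bond order at the transition state, on average: by that measure (under 40% early, over 60% late) it is early; where it lies on the way, in per cent of the stretch, is another measure.

Do the two bonds change together or one after the other? Along the path N3-C7 lags behind C8-N1. At which point on the path is each of them half changed? C8-N1 is half changed at 41% of the stretch of the path in which the bonds change, and N3-C7 is half changed at 68% of that stretch. The path runs in one stage.

Look again at C8-N1 and N3-C7, on the far side of the barrier. 99% into the stretch of the path in which the bonds change, the electronic energy at B3LYP-D3(BJ)/def2-SVP in the gas phase stands at 12.0 kcal/mol below the complex of the two partners; C8-N1 is 1.46 Å long (bond order 0.98), N3-C7 is 1.58 Å long (0.86). The point at 99% of that stretch is not the path's end: its energy stands 7.6 kcal/mol above the minimum at the product end of the path. The step carries a reaction energy of -19.6 kcal/mol between the minima at the two ends of the path, in electronic energy at B3LYP-D3(BJ)/def2-SVP in the gas phase.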